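`C[S:3][O:4][CH2:7][C:9]#[C:6]c1ccccc1Cl`

C6-S3 is the bond to form and C7-O4 the bond to break in `C[S:3][O:4][CH2:7][C:9]#[C:6]c1ccccc1Cl>>C[S@@:3](=[O:4])[C:6](c1ccccc1Cl)=[C:9]=[CH2:7]`. The step drawn here, read from left to right, is a [2,3]-sigmatropic rearrangement of a propargylic sulfenate to an allenyl sulfoxide.

The left side is one open chain: a methyl group on S3, S3 singly bonded to O4, O4 on the methylene carbon C7, C7 singly bonded to C9, and C9 triply bonded to C6. C6 carries a benzene ring with a chlorine on the ring carbon next to the point of attachment. C6-S3 is the new bond, and it joins S3 to the ring-bearing end of the triple bond. C7-O4 is lost, which leaves O4 bonded to S3 alone. The reacting atoms S3, O4, C7, C9 and C6 form a ring of five atoms at the transition state. On the right, S3 bears the methyl group, O4 and C6, and O4-S3 is drawn as a double bond. S3 has a defined configuration in the drawing of the product; in the reactant it has two neighbours and no configuration drawn. C6-C9 is a double bond on the right, and C9-C7 rises to a double bond, with C7 as a terminal methylene. C9 is the central carbon of the allene.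

Each reaction energy is taken between the reactant and the product, each at its lowest located minimum; one set of geometries, optimised at B3LYP-D3(BJ)/def2-SVP, serves both levels; the energies are electronic, in the gas phase. This step's reaction energy is 6.8 kcal/mol at B3LYP-D3(BJ)/def2-SVP and -3.1 kcal/mol at ωB97M-V/def2-TZVP; that is a shift of -9.9 kcal/mol; the two levels give the reaction energy opposite signs. Within the class, over 89 counted steps, the median shift is -7.8 kcal/mol and eight of ten fall between -9.2 kcal/mol and -6.7 kcal/mol; among those counted, this step lies under that span. Given a further step of the class, its reaction energy at B3LYP-D3(BJ)/def2-SVP less 7.8 kcal/mol stands for the one at ωB97M-V/def2-TZVP, with a margin of 1.4 kcal/mol (how far that span reaches from its median); that margin is on the change of level alone. Applied to this step, the rule turns 6.8 kcal/mol into -1.0 kcal/mol (less 7.8 kcal/mol); the value computed at ωB97M-V/def2-TZVP is -3.1 kcal/mol, 2.1 kcal/mol away, outside the margin.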